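Question: in the step `CC(=O)Oc1cccc([C:8]#[N+:1][S-:9])c1.Br[C:3]#[CH:5]>>CC(=O)Oc1cccc(-[c:8]2[n:1][s:9][c:3](Br)[cH:5]2)c1`, which bonds change between which atoms, and what barrier does the calculation give for it?

Answer: in `CC(=O)Oc1cccc([C:8]#[N+:1][S-:9])c1` the reacting carbon C8 bears a benzene ring, and that ring carries an acetate ester group, attached through its oxygen, at the position meta to C8. C8 is triple-bonded to N1, which bears a formal positive charge, and N1 is bonded to the terminal atom S9, which bears a formal negative charge. In `[CH:5]#[C:3]Br` the two reacting carbons are joined by a triple bond; C3 bears bromine and C5 bears hydrogen. The step drawn here, read from left to right, is a 1,3-dipolar cycloaddition of a nitrile sulfide to an alkyne.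

The chain of C8, N1 and S9 is the three-atom component, and C3 with C5 is the two-atom component. The aryl group stands on C8, and no group sits on N1 or S9. Two bonds form. C8-C5 forms between the aryl-bearing carbon of the chain and the hydrogen-bearing carbon of the alkyne. S9-C3 forms between the negatively charged sulfur and the bromine-bearing carbon of the alkyne. No bond breaks as drawn. C8-N1 and C5-C3, both triple as drawn in the reactants, become bonds of a ring. The product holds a new five-membered ring of C8, N1, S9, C3 and C5, in which N1 is bonded to S9. In that ring C8 bears the aryl group, C3 bears bromine and stands bonded to sulfur, and C5 bears hydrogen; the formal charges on N1 and S9 are gone.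

Both barriers are electronic energies in the gas phase, counted from the separated molecules, on geometries from B3LYP-D3(BJ)/def2-SVP. 14.3 kcal/mol at B3LYP/def2-SVP, 7.0 kcal/mol at B3LYP-D3(BJ)/def2-SVP: this step's barrier moves by -7.3 kcal/mol between the two. In its class, 298 steps computed alike, the same change comes to -8.1 kcal/mol in the median and to between -10.0 kcal/mol and -6.1 kcal/mol in eight of ten: this step lies inside that span. A next step of this class computed alike: its barrier at B3LYP/def2-SVP plus the class's median, give or take 2.0 kcal/mol, is what to expect at B3LYP-D3(BJ)/def2-SVP: it held in eight of ten or more of these steps. On this step itself 14.3 kcal/mol with the median added gives 6.2 kcal/mol, 0.8 kcal/mol from the 7.0 kcal/mol at B3LYP-D3(BJ)/def2-SVP: within that allowance.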